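`CC/[CH:8]=[N+:9](/C)[O-:2].CC/[CH:5]=[CH:1]/C`

Start with what sits where. On the nitrone, C8 carries an ethyl group and a hydrogen, N9 carries a methyl group and the formal positive charge, and O2 holds the formal negative charge. On the alkene, C5 carries an ethyl group and C1 a methyl group. The whole thing as drawn: `CC/[CH:8]=[N+:9](/C)[O-:2].CC/[CH:5]=[CH:1]/C>>CC[C@@H:8]1[N:9](C)[O:2][C@@H:5](CC)[C@@H:1]1C`.

As drawn, from left to right, this step is a 1,3-dipolar cycloaddition of a nitrone to an alkene.

Reading the two sides against each other, two bonds form, C8-C1 and O2-C5. C8-N9 drops to a single bond, and so does C1-C5. The product ring holds five atoms: C8, N9, O2, C5 and C1. The saddle point is the exo one, with methyl as the reference group on the alkene.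

Now my actual question for these notes: how high is the barrier, and which number do I mean when I say that? Which kind of energy, and counted from where?

Convention first: energies are given in electronic energy at ωB97M-V/def2-TZVP//B3LYP-D3(BJ)/def2-SVP in the gas phase and a barrier is counted from the separated molecules, unless something else is named. The calculation gives a barrier of 19.2 kcal/mol at ωB97M-V/def2-TZVP//B3LYP-D3(BJ)/def2-SVP in the gas phase, in electronic energy, above the separated molecules.

Now walk through the kinds of energy. Zero-point energy comes in at this stage, with a barrier of 20.8 kcal/mol at ωB97M-V/def2-TZVP//B3LYP-D3(BJ)/def2-SVP in the gas phase, in electronic energy with zero-point energy, above the separated molecules. Next is enthalpy, at a barrier of 20.0 kcal/mol at ωB97M-V/def2-TZVP//B3LYP-D3(BJ)/def2-SVP in the gas phase, in enthalpy, above the separated molecules.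

Reminder to self: the free energy of activation is the Gibbs energy of the transition state minus the Gibbs energy of whatever the count starts from, at a stated temperature and standard state.

The harmonic treatment has a barrier of 34.1 kcal/mol at ωB97M-V/def2-TZVP//B3LYP-D3(BJ)/def2-SVP in the gas phase, in free energy (harmonic, 1 atm), above the separated molecules. For the size of that step on the geometry side, at B3LYP-D3(BJ)/def2-SVP in the gas phase, free energy (harmonic, 1 atm) in place of electronic energy raises the barrier, counted from the separated molecules, by 14.9 kcal/mol. The treatment of the low modes comes next, and it gives a barrier of 34.6 kcal/mol at ωB97M-V/def2-TZVP//B3LYP-D3(BJ)/def2-SVP in the gas phase, in free energy (low modes after Grimme, 1 atm), above the separated molecules. Switching the standard state gives a barrier of 32.7 kcal/mol at ωB97M-V/def2-TZVP//B3LYP-D3(BJ)/def2-SVP in the gas phase, in free energy (low modes after Grimme, 1 M), above the separated molecules. The harmonic counterpart is a barrier of 32.2 kcal/mol at ωB97M-V/def2-TZVP//B3LYP-D3(BJ)/def2-SVP in the gas phase, in free energy (harmonic, 1 M), above the separated molecules.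

And the zero? The two partners also form a complex at the reactant end of the path, a minimum with its own claim to be the starting point. Counted from the complex of the two partners the barrier in electronic energy at B3LYP-D3(BJ)/def2-SVP in the gas phase is 7.0 kcal/mol higher than counted from the separated molecules. One caution: in a basis of this size each partner borrows the other's basis functions once the two are close, which lowers the complex and the transition state by a few kcal/mol against the separated molecules (basis-set superposition).

Back to the convention from the top of these notes. Starting from that minimum, the saddle point has a barrier of 24.3 kcal/mol at ωB97M-V/def2-TZVP//B3LYP-D3(BJ)/def2-SVP in the gas phase, in electronic energy, above the complex of the two partners. The free-energy count from there comes to a barrier of 27.2 kcal/mol at ωB97M-V/def2-TZVP//B3LYP-D3(BJ)/def2-SVP in the gas phase, in free energy (low modes after Grimme, 1 atm), above the complex of the two partners.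

Last question: where does the path end? It ends at the product `CC[C@@H]1ON(C)[C@@H](CC)[C@H]1C`.

The step has a -26.3 kcal/mol reaction energy at ωB97M-V/def2-TZVP//B3LYP-D3(BJ)/def2-SVP in the gas phase, in electronic energy, between the minima at the two ends of the path.

The same ends also show a -20.9 kcal/mol reaction energy at B3LYP-D3(BJ)/def2-SVP in the gas phase, in electronic energy, between the minima at the two ends of the path.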